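The two molecules can be read as drawn before anything is asked of them. In the azide `N#Cc1ccc([N:9]=[N+:6]=[N-:1])cc1` a chain of three nitrogens runs from N9 through the central N6 to the terminal N1. N9 carries the benzene ring, and the cyano group stands para to the azide on that ring. N1 carries no substituent, and the formal charges of the chain sit on N6 and N1. In nitroethylene `O=[N+]([O-])[CH:5]=[CH2:3]` the double bond joins C5 to C3. C5 bears the nitro group and one hydrogen, while C3 is a methylene end.

Each end of the azide chain can meet each carbon of the alkene, and two paths leave the same pair of molecules. The substituted carbon at substituted nitrogen path is drawn as `N#Cc1ccc([N:9]=[N+:6]=[N-:1])cc1.O=[N+]([O-])[CH:5]=[CH2:3]>>N#Cc1ccc([N:9]2[N:6]=[N:1][CH2:3][C@@H:5]2[N+](=O)[O-])cc1`. Here N9-C5 and N1-C3 form, and the ring-bearing nitrogen and the nitro-bearing carbon become neighbours in the product. The substituted carbon at terminal nitrogen path is drawn as `N#Cc1ccc([N:9]=[N+:6]=[N-:1])cc1.O=[N+]([O-])[CH:5]=[CH2:3]>>N#Cc1ccc([N:9]2[N:6]=[N:1][C@H:5]([N+](=O)[O-])[CH2:3]2)cc1`. Here N9-C3 and N1-C5 form, and C3 stands between the ring-bearing nitrogen and the nitro-bearing carbon. On either path two new bonds form and no bond is drawn as breaking. Each product is a ring of five atoms, three nitrogens and two carbons, and in each of them C5-C3 and N9-N6 drop to single bonds. The two products share a formula and differ only in where the nitro group stands on that ring.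

Which orientation should the structures favour? The forecaster reasoned that the nitro group would make the alkene a strong acceptor and put the largest coefficient of its empty orbital on C3. It reasoned that the azide would act as the donor and, mistakenly, that its filled orbital would be concentrated on N1, whereas in an azide the larger coefficient lies on the substituted nitrogen, here N9. The forecaster thus wrongly thought that N9 would be the less nucleophilic end of the dipole, when it is the more nucleophilic one. The cyano group was thought to lower the donor orbital somewhat and to leave its polarisation intact. From its reversed ranking of the azide's ends, the forecaster expected that the best match would join N1 to C3 and N9 to C5. The forecaster judged that the alternative would put what it mistook for the nucleophilic end of the azide on the carbon least suited to accept it. The forecaster expected that the substituted carbon at substituted nitrogen path would have the lower barrier.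

For the energies that now enter, unless the sentence names something else, read every energy as electronic energy at ωB97M-V/def2-TZVP on geometries from B3LYP-D3(BJ)/def2-SVP in the gas phase and every barrier as measured from the separated molecules. The blind forecast that the substituted carbon at substituted nitrogen path would have the lower barrier does not hold: the barrier in electronic energy above the separated molecules at ωB97M-V/def2-TZVP//B3LYP-D3(BJ)/def2-SVP in the gas phase on the substituted carbon at substituted nitrogen path, 17.1 kcal/mol, and that on the substituted carbon at terminal nitrogen path, 16.6 kcal/mol, are about the same. Placed side by side, the barrier in electronic energy above the separated molecules at ωB97M-V/def2-TZVP//B3LYP-D3(BJ)/def2-SVP in the gas phase of the substituted carbon at terminal nitrogen path and that of the substituted carbon at substituted nitrogen path lie 0.5 kcal/mol apart, which counts as about the same. The substituted carbon at terminal nitrogen path and the substituted carbon at substituted nitrogen path lie too close to name a winner.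

The structures of the two saddle points come next, and for them bond orders are Wiberg bond orders in the IAO basis and charges are IAO charges, at B3LYP-D3(BJ)/def2-SVP. The transition state is early in both paths. How far has each new bond come at that point? N9-C5 stands at 30% of its change in bond order at the transition state of the substituted carbon at substituted nitrogen path, and N1-C3 stands at 46% of its change in bond order. In the rival orientation, N9-C3 stands at 40% of its change in bond order at the transition state of the substituted carbon at terminal nitrogen path, and N1-C5 stands at 32% of its change in bond order.

The charges can be taken atom by atom, beginning at the two ends of the azide chain. There, the two paths are about the same in the charge on N9 and the charge on N1, all at the transition state. For the carbon atoms, the calculation has C5 with a charge of -0.08 e at the transition state of the substituted carbon at substituted nitrogen path, beside C3 with a charge of -0.26 e. In the rival orientation the same pair of atoms appears as C5 with a charge of -0.13 e at the transition state of the substituted carbon at terminal nitrogen path, beside C3 with a charge of -0.22 e.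

Beyond the saddle points lie the two ring products, and the question becomes how they compare with the separated molecules. For these two rings, the reaction energy in electronic energy between the separate, relaxed molecules of the two sides at ωB97M-V/def2-TZVP//B3LYP-D3(BJ)/def2-SVP in the gas phase on the substituted carbon at substituted nitrogen path, -31.7 kcal/mol, is lower than that on the substituted carbon at terminal nitrogen path, -28.9 kcal/mol. The two barriers were also evaluated with the method that supplied the geometries, and the barrier in electronic energy above the separated molecules at B3LYP-D3(BJ)/def2-SVP in the gas phase on the substituted carbon at substituted nitrogen path, 10.7 kcal/mol, and that on the substituted carbon at terminal nitrogen path, 11.4 kcal/mol, are about the same.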